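`CC[CH2:9][C:3]1([N+:1](C)(C)[O-:4])CCC1`

Read this drawing for H9-O4, H9-C9 and C3-N1, the bonds to be made and broken: `CC[CH2:9][C:3]1([N+:1](C)(C)[O-:4])CCC1>>CC[CH:9]=[C:3]1CCC1.C[N:1](C)[OH:4]`. The step drawn here, read from left to right, is a Cope elimination.

The left side is one molecule, an amine oxide. Its nitrogen, N1, has four partners: two methyl groups, the ring carbon C3 and the oxygen O4. N1 carries a formal positive charge and O4 a formal negative one. The ring is a cyclobutane, with four carbons. C3 bears a propyl chain as well as N1, and C9 is the chain carbon joined to C3. C9 has an ethyl group and two hydrogens, one of which is H9.

The right side is two neutral molecules, the alkene propylidenecyclobutane and dimethylhydroxylamine. H9 passes from C9 to O4, where H9-O4 is the new bond and H9-C9 is lost. C3-N1 breaks as well, and N1 passes away from the ring with its two methyl groups and O4. C9-C3 rises to a double bond, and C9 in the alkene has one hydrogen.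

Electronic energies in the gas phase are used throughout; reaction energies are differences between the separate, relaxed molecules of the two sides; one set of geometries, optimised at B3LYP-D3(BJ)/def2-SVP, serves both levels. This step's reaction energy is -2.7 kcal/mol at B3LYP/def2-SVP and 8.0 kcal/mol at B3LYP-D3(BJ)/def2-SVP; that is a shift of +10.7 kcal/mol; the reaction energy's sign turns between the two levels. Among the 81 steps counted for this class, the median shift is +8.3 kcal/mol and eight of ten fall between +6.8 kcal/mol and +10.5 kcal/mol; not among those counted, this step lies over that span. For a further step of this class, the reaction energy at B3LYP-D3(BJ)/def2-SVP is estimated as the one at B3LYP/def2-SVP plus 8.3 kcal/mol, give or take 2.2 kcal/mol, as far as that span reaches from the median; such a margin covers the move from one level to the other and says nothing of the error left at the second. Applied to this step, the rule turns -2.7 kcal/mol into 5.6 kcal/mol (plus 8.3 kcal/mol), where B3LYP-D3(BJ)/def2-SVP gives 8.0 kcal/mol; the difference, 2.4 kcal/mol, is outside the margin; without the median shift the two values lie 10.7 kcal/mol apart.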